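Which bonds change in the step `C[C:8]#[N+:3][S-:7].CO[C:6]#[CH:4]>>CO[c:6]1[s:7][n:3][c:8](C)[cH:4]1`, and how high is its barrier?

Begin with the groups on the reacting atoms. In `C[C:8]#[N+:3][S-:7]` a methyl group stands on C8, a triple bond joins C8 to N3, and a single bond joins N3 to S7, which carries nothing else. As drawn, N3 bears a positive formal charge and S7 a negative one. The two ends of this three-atom chain are C8 and S7, and these are the atoms that take up new bonds. In `[CH:4]#[C:6]OC` a triple bond joins C4 and C6; C4 carries a hydrogen, and C6 carries the oxygen of a methoxy group. The two ends of that triple bond differ, so the chain can meet them in two ways: C8 on C4 with S7 on C6, or C8 on C6 with S7 on C4. The labels on the product side pick the way with C8 on C4.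

The product `CO[c:6]1[cH:4][c:8](C)[n:3][s:7]1` is a five-membered ring of one sulfur, one nitrogen and three carbons. The methoxy group stands on the ring carbon next to sulfur, the methyl group stands on the ring carbon next to nitrogen, and the hydrogen stands on the ring carbon between these two. Reading round the ring gives S7, N3, C8, C4, C6 and back to S7. Two bonds form in this step, C8-C4 and S7-C6, and each closes one side of the ring. C8-N3 and C4-C6, triple bonds on the left, stay in the ring as bonds between the same atoms, and neither is triple on the right. N3 and S7 stay bonded throughout, and the methyl and methoxy groups stay where they are. What remains is the barrier of this step.

Each number in a solvent rests on single points at the gas-phase geometries, in electronic energy at B3LYP-D3(BJ)/def2-SVP, and is set against the gas phase; the barrier is counted from the complex of the two partners; up to 0.5 kcal/mol counts as about the same. The calculation finds a barrier of 15.8 kcal/mol in the gas phase. In acetonitrile the conductor-like model lowers the barrier by 0.6 kcal/mol and SMD lowers it by 0.7 kcal/mol. In toluene the conductor-like model lowers the barrier by 0.2 kcal/mol and SMD lowers it by 0.1 kcal/mol: both count as about the same as in the gas phase. Acetonitrile and toluene leave the barrier about where the other does, 0.4 kcal/mol apart, both in the conductor-like model. Charges are IAO charges. The labelled atoms, as drawn, are C8, N3 and S7 of the chain and C4 and C6 of the other partner; at them C8-C4 and S7-C6 form, and C8-N3 and C4-C6 cease to be triple bonds. The labelled atoms bear about as much charge, whatever its sign, at the transition state as at the reactant end of the path. Take 100 steps computed alike whose labelled atoms bear about as much charge, signs aside, at the transition state: acetonitrile in the conductor-like model lowers the barrier in 51 of them, leaves it about the same in 33 and raises it in 16; this step is among the 51 with the lower barrier; in SMD acetonitrile lowers this step's barrier.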